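Which bonds change in the step `Cl[C:8]#[CH:4].C[BH:6]C>>C[B:6](C)[C:8](Cl)=[CH2:4]`, and how large is its barrier? On the alkyne a chlorine atom sits on C8, and the neighbouring C4 carries one hydrogen atom; on the borane, B6 carries two methyl groups and H6. The step drawn here, read from left to right, is a hydroboration of an alkyne by a free monomeric borane, boron and hydrogen adding to one side over four centres. The alkyne has two carbon atoms, C8 and C4, joined by a triple bond, and the borane has three substituents on B6. Boron attaches to the chlorine-bearing carbon: C8-B6 forms. The hydrogen on boron goes to the other end of the alkyne: C4-H6 forms. B6-H6 breaks in the same step, and C8-C4, triple in the alkyne, is drawn double in the product. New in the product `[CH2:4]=[C:8](Cl)[B:6](C)C`: C8 bears boron beside its chlorine, C4 bears the former H6 beside its original hydrogen as a methylene end, and B6 bears C8 in place of H6. Measured from the separated molecules, the two barriers share one level, B3LYP-D3(BJ)/def2-SVP, which also gave geometries and harmonic frequencies; each gas counts as ideal, 1 atm, 298.15 K; in this class two molecules meet at the saddle point. To reach a free energy of activation the electronic barrier is corrected for zero-point energy, for thermal enthalpy and, through minus the temperature times its change, for entropy. This step's barrier goes from 2.4 kcal/mol in electronic energy to 15.0 kcal/mol in free energy: by +12.6 kcal/mol. +11.8 kcal/mol is the entropy term by itself: where two molecules moved and turned freely, one unit does so at the saddle point, and the rest has become vibration. Over 76 counted steps of the class: a median correction of +13.5 kcal/mol, +10.9 kcal/mol to +14.5 kcal/mol for four in five; this step's correction lies inside that range. With 13.5 kcal/mol added, the electronic barrier met the barrier in free energy within 2.6 kcal/mol in at least four of five counted steps; the same serves for a further step of the class. Here: 2.4 kcal/mol plus 13.5 kcal/mol makes 15.9 kcal/mol, against 15.0 kcal/mol computed: 0.9 kcal/mol apart, inside the margin.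

How often such an estimate holds was counted on some computed cases of the class; for further cases it may hold less often.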